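`c1coc(/[CH:9]=[CH:5]\[CH2:1][N:7]=[N+:8]=[N-:6])c1`

Two bonds matter in this reaction, N6-C9 to be made and N7-C1 to be broken: `c1coc(/[CH:9]=[CH:5]\[CH2:1][N:7]=[N+:8]=[N-:6])c1>>c1coc([C@@H:9]([N:6]=[N+:8]=[N-:7])[CH:5]=[CH2:1])c1`. The step drawn here, read from left to right, is a [3,3]-sigmatropic shift of an allylic azide (Winstein rearrangement).

The reactant is a furan with a three-carbon chain on the ring carbon next to the oxygen. C9 is the chain atom bonded to the ring, and a double bond joins it to C5, with the ring and C1 drawn cis across that double bond. C1 is a methylene carbon that holds the azide through N7. In that azide, N8 is the middle nitrogen, with a positive formal charge, and N6 is the outer one, with a negative formal charge. The product is an isomer of the reactant. Its C9 carries four different groups, namely the furan ring, a hydrogen, the azide and a vinyl group, and it is a stereocentre drawn with one defined configuration. The azide is now attached through N6, and N7 is its outer end, with the negative formal charge. C5-C9 drops to a single bond. C1-C5 rises to a double bond, and C1 is the terminal methylene of the vinyl group.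

Both levels are run on one set of geometries, from B3LYP-D3(BJ)/def2-SVP; a reaction energy is the difference between the reactant and the product, each at its lowest located minimum; all energies are electronic energies in the gas phase. From M06-2X/def2-TZVP to ωB97M-V/def2-TZVP this step's reaction energy goes from 4.9 kcal/mol to 3.9 kcal/mol: a shift of -1.0 kcal/mol. In this class, with 108 steps counted, the median shift is -0.7 kcal/mol, with eight of ten between -1.0 kcal/mol and -0.1 kcal/mol; among those counted, this step lies at the lower end of that span. With a further step of this class in hand, its reaction energy at M06-2X/def2-TZVP less 0.7 kcal/mol stands for the one at ωB97M-V/def2-TZVP, usually to within 0.6 kcal/mol (how far the span above reaches from its median); it is the shift's spread that the margin measures: how near either level comes to the true value is another matter. For this step the rule yields 4.9 kcal/mol less 0.7 kcal/mol, that is 4.2 kcal/mol; at ωB97M-V/def2-TZVP the calculation gives 3.9 kcal/mol, 0.3 kcal/mol away, inside the margin.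

How often such an estimate holds was counted on some computed cases of the class; for further cases it may hold less often.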